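The bonds that change in `COC(C[C@@:7]1([F:5])[N:2]=[N:3]1)OC>>COC(C[C:7][F:5])OC.[N:2]#[N:3]` are C7-N2 and C7-N3: both break, and no bond forms. As drawn, from left to right, this step is a loss of dinitrogen from a diazirine to a carbene. The reactant, `COC(C[C:7]1([F:5])[N:2]=[N:3]1)OC`, holds a three-membered ring of C7, N2 and N3, in which N2 and N3 are joined by a double bond and each is bound to C7. The ring carbon C7 has two further substituents. One is the fluorine atom F5. The other is a methylene group, which leads on to a carbon that carries two methoxy groups and one hydrogen. No hydrogen stands on C7, N2 or N3, and no atom in the drawing has a formal charge. The two products are `[N:2]#[N:3]`, in which N2 and N3 are joined by a triple bond and bear nothing else, and `COC(C[C:7][F:5])OC`, the carbene, in which the ring is gone and C7 bears only F5 and the methylene group. Gas phase, electronic energies, barriers from the reactant at its lowest located minimum; the geometries come from B3LYP-D3(BJ)/def2-SVP. 36.9 kcal/mol at B3LYP-D3(BJ)/def2-SVP, 38.0 kcal/mol at ωB97M-V/def2-TZVP: this step's barrier moves by +1.1 kcal/mol between the two. Eight of ten of the 57 steps of its class computed alike show a move between -0.2 kcal/mol and +2.7 kcal/mol, with a median of +1.5 kcal/mol: this step lies inside that span. The class's median move, +1.5 kcal/mol, is smaller than the allowance, so it is the allowance that counts; the barrier at ωB97M-V/def2-TZVP of a next step computed alike is estimated by its barrier at B3LYP-D3(BJ)/def2-SVP with the class's median added, give or take 1.7 kcal/mol: of the steps counted, eight of ten or more bear that out. With nothing added this step's barrier at B3LYP-D3(BJ)/def2-SVP lies 1.1 kcal/mol from the one at ωB97M-V/def2-TZVP; the class's median brings it to 38.4 kcal/mol, which is 0.4 kcal/mol off: within the allowance. This step is not among the 57 steps counted.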